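`C[C:1](c1ccc(OCc2cccc(Cl)c2)cc1F)=[O:5].[IrH+:7]<-1<-2<-3<-45(<-[NH:4](C)CC[O:2]5)<-[cH]5[cH]4[cH]1[cH]3[cH-]25`

Dear colleague, on both sides of this step the cyclopentadienyl ring stays on Ir7, the carbon chain from N4 to O2 stays on the metal, and the methyl and the aryl ring stay on C1.

Here is the step, a fluorinated aryl ketone meeting an iridium hydride: `C[C:1](c1ccc(OCc2cccc(Cl)c2)cc1F)=[O:5].[IrH+:7]<-1<-2<-3<-45(<-[NH:4](C)CC[O:2]5)<-[cH]5[cH]4[cH]1[cH]3[cH-]25>>C[C@H:1](c1ccc(OCc2cccc(Cl)c2)cc1F)[OH:5].[Ir+:7]<-1<-2<-3<-45(<-[cH]6[cH]4[cH-]1[cH]2[cH]63)[N:4](CC[O:2]5)C`

What happens here is the reduction of a carbonyl group by an iridium hydride and the amine bound beside it.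

At the start Ir7 holds cyclopentadienyl and an amino alkoxide, and N4 and O2 close a ring with Ir7 through their ethylene link. A neural network potential named OrbMol v2 supplied structures and energies. The charges drawn on the metal and on its ring cancel, and the complex is neutral. The two drawn molecules make up a single complex at the start and at the end.

On the ketone, the aryl ring carries fluorine beside the attachment to C1 and a benzyl ether opposite that attachment, and the far ring of the ether holds chlorine. N4 carries a methyl group alongside H4. In the end form, C1 is a stereocentre holding methyl, aryl, the former H7 and O5, and the ketone has become an alcohol. In the drawing C1-H7 and O5-H4 form, and Ir7-H7 and N4-H4 break.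

The drawing leaves several things open. How far has each moving hydrogen travelled at the saddle point? Does each one run a straight path between its old and new partners? What happens to the carbonyl and to the ligand's grip on the metal? What does the climb cost, and where does the end lie against the start?

Take the departing bonds first. In the reactant form Ir7-H7 is 1.59 Å, at the saddle point 1.89 Å, and N4-H4 passes from 1.02 Å in the reactant form to 1.20 Å in the transition state. Now the forming ones. C1-H7 is 1.21 Å at the saddle point and 1.10 Å in the product form, and in the product form O5-H4 is 0.97 Å. The hydride still bridges metal and carbon at the saddle point, nearer to carbon, while the proton is on the move. The saddle-point length of O5-H4 is left out, as the method fixes it less well. The angle Ir7-H7-C1 measures 154° at the saddle, and at the transition state the angle N4-H4-O5 comes to 169°. O5-C1 runs from 1.22 Å through 1.33 Å in the transition state to 1.42 Å. In the reactant form Ir7-N4 is 2.15 Å, at the transition state 2.08 Å, in the product form 1.94 Å, and Ir7-O2 is 2.05 Å in the reactant form, 1.99 Å at the transition state and 1.96 Å in the product form.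

Now the energies. OrbMol v2 was fitted to ωB97M-V/def2-TZVPD, and a small network taught at that level on like steps corrected its electronic energies. The electronic energies hold no zero-point energy, while a hydrogen moves in this step. Gas-phase electronic energy is meant, counted from the starting minimum. The complex climbs a 22.4 kcal/mol barrier. Only one starting conformer and arrangement of the partners was followed. Counted from the start, the final form is 3.8 kcal/mol higher, and that end form faces 18.6 kcal/mol for the reverse step. Keep the frame of this note in view. This is a single step of the cycle, from a complex treated as already formed.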